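In `[CH:3]#[CH:8].CCO[BH:1]OCC>>CCO[B:1](OCC)[CH:3]=[CH2:8]` you have two bonds to make, C3-B1 and C8-H1, and one to break, B1-H1. On the left, B1 carries two ethoxy groups and H1. On the right, B1 is bonded to C3, the former H1 is bonded to C8, and C3-C8 is drawn double where it was drawn triple. The step drawn here, read from left to right, is a hydroboration of an alkyne by a free monomeric borane, boron and hydrogen adding to one side over four centres.

What do you want to know about this step? How high is its barrier, and is that one number or many? What becomes of it when you change the kind of energy, the level or the medium?

Let us fix a convention to start from. What follows is electronic energy at ωB97M-V/def2-TZVP on geometries from B3LYP-D3(BJ)/def2-SVP in the gas phase wherever nothing else is named, with each barrier counted from the separated molecules. So where does the saddle point stand? The calculation assigns it a barrier in electronic energy above the separated molecules at ωB97M-V/def2-TZVP//B3LYP-D3(BJ)/def2-SVP in the gas phase that comes to 36.1 kcal/mol.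

Now walk through the kinds of energy, one at a time. What about zero-point energy? You get a barrier in electronic energy with zero-point energy above the separated molecules at ωB97M-V/def2-TZVP//B3LYP-D3(BJ)/def2-SVP in the gas phase that comes to 36.3 kcal/mol. The enthalpy of activation is the difference in enthalpy between the saddle point and the separated molecules. For this step you find a barrier in enthalpy above the separated molecules at ωB97M-V/def2-TZVP//B3LYP-D3(BJ)/def2-SVP in the gas phase that comes to 35.4 kcal/mol. And free energy? Here the step shows a barrier in free energy (harmonic, 1 atm) above the separated molecules at ωB97M-V/def2-TZVP//B3LYP-D3(BJ)/def2-SVP in the gas phase that comes to 46.6 kcal/mol. Swap the treatment of the low modes and you read a barrier in free energy (low modes after Grimme, 1 atm) above the separated molecules at ωB97M-V/def2-TZVP//B3LYP-D3(BJ)/def2-SVP in the gas phase that comes to 46.7 kcal/mol. Go back and change the standard state, and you have a barrier in free energy (harmonic, 1 M) above the separated molecules at ωB97M-V/def2-TZVP//B3LYP-D3(BJ)/def2-SVP in the gas phase that comes to 44.7 kcal/mol. Make both changes and you arrive at a barrier in free energy (low modes after Grimme, 1 M) above the separated molecules at ωB97M-V/def2-TZVP//B3LYP-D3(BJ)/def2-SVP in the gas phase that comes to 44.8 kcal/mol.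

You can make the same moves at the level of the geometries. There, going from electronic energy to electronic energy with zero-point energy at B3LYP-D3(BJ)/def2-SVP in the gas phase moves the barrier, counted from the separated molecules, by 0.2 kcal/mol, which counts as about the same. For enthalpy, going from electronic energy to enthalpy at B3LYP-D3(BJ)/def2-SVP in the gas phase moves the barrier, counted from the separated molecules, by 0.7 kcal/mol, which counts as about the same. For free energy, going from electronic energy to free energy (harmonic, 1 atm) at B3LYP-D3(BJ)/def2-SVP in the gas phase raises the barrier, counted from the separated molecules, by 10.5 kcal/mol. With the other standard state, going from electronic energy to free energy (harmonic, 1 M) at B3LYP-D3(BJ)/def2-SVP in the gas phase raises the barrier, counted from the separated molecules, by 8.6 kcal/mol.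

Now keep the structures and change the method. What does each level give? With the saddle point and the minima on both sides kept as optimised at B3LYP-D3(BJ)/def2-SVP, the barrier in electronic energy above the separated molecules in the gas phase comes to 33.2 kcal/mol at B3LYP-D3(BJ)/def2-SVP, 36.3 kcal/mol at M06-2X/def2-TZVP, 31.7 kcal/mol at ωB97X-D/def2-SVP, 36.4 kcal/mol at ωB97X-D/def2-TZVP and 36.1 kcal/mol at ωB97M-V/def2-TZVP. Take the comparisons one by one. To begin with, in electronic energy in the gas phase, the change from B3LYP-D3(BJ)/def2-SVP to M06-2X/def2-TZVP//B3LYP-D3(BJ)/def2-SVP raises the barrier, counted from the separated molecules, by 3.1 kcal/mol. Next, in electronic energy in the gas phase, the change from B3LYP-D3(BJ)/def2-SVP to ωB97X-D/def2-SVP//B3LYP-D3(BJ)/def2-SVP lowers the barrier, counted from the separated molecules, by 1.5 kcal/mol. And third, in electronic energy in the gas phase, the change from B3LYP-D3(BJ)/def2-SVP to ωB97X-D/def2-TZVP//B3LYP-D3(BJ)/def2-SVP raises the barrier, counted from the separated molecules, by 3.2 kcal/mol.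

What about a solvent around the molecules? For the first solvent, going from the gas phase to a conductor-like polarizable continuum model of toluene at B3LYP-D3(BJ)/def2-SVP, in electronic energy, moves the barrier, counted from the separated molecules, by 0.5 kcal/mol, which counts as about the same. With its second model, going from the gas phase to the SMD (solvation model based on density) continuum model of toluene at B3LYP-D3(BJ)/def2-SVP, in electronic energy, moves the barrier, counted from the separated molecules, by 0.8 kcal/mol, which counts as about the same. For the other solvent, going from the gas phase to a conductor-like polarizable continuum model of acetonitrile at B3LYP-D3(BJ)/def2-SVP, in electronic energy, moves the barrier, counted from the separated molecules, by 1.0 kcal/mol, which counts as about the same. With its second model, going from the gas phase to the SMD (solvation model based on density) continuum model of acetonitrile at B3LYP-D3(BJ)/def2-SVP, in electronic energy, lowers the barrier, counted from the separated molecules, by 1.3 kcal/mol.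

Where does the step lead? The path has a reaction energy of -48.1 kcal/mol in electronic energy between the minima at the two ends of the path at B3LYP-D3(BJ)/def2-SVP in the gas phase. The step shows a reaction energy of -45.3 kcal/mol in electronic energy between the minima at the two ends of the path at ωB97M-V/def2-TZVP//B3LYP-D3(BJ)/def2-SVP in the gas phase.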